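Start from the frontier orbitals of the two molecules, where partner A is `O=[C:8]=[C:5](F)F`, which bears C5 and C8, and partner B is `C[C:1]#[C:9]C1OCCO1`, which bears C1 and C9. On the orbital ladder the calculation places the HOMO of partner A at -6.6 eV at B3LYP-D3(BJ)/def2-SVP and the LUMO of partner A at -2.8 eV at B3LYP-D3(BJ)/def2-SVP. For the other molecule it places the HOMO of partner B at -7.0 eV at B3LYP-D3(BJ)/def2-SVP and the LUMO of partner B at 0.9 eV at B3LYP-D3(BJ)/def2-SVP. Which filled orbital lies closer to which empty one? Here the gap from the HOMO of partner A to the LUMO of partner B at B3LYP-D3(BJ)/def2-SVP, 7.4 eV, is larger than the gap from the HOMO of partner B to the LUMO of partner A at B3LYP-D3(BJ)/def2-SVP, 4.2 eV.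

The step as drawn is `O=[C:8]=[C:5](F)F.C[C:1]#[C:9]C1OCCO1>>C[C:1]1=[C:9](C2OCCO2)[C:8](=O)[C:5]1(F)F`. The step drawn here, read from left to right, is a [2+2] cycloaddition of a ketene with an alkyne to a cyclobutenone. Two bonds form, C5-C1 and C8-C9. C5-C8 drops to a single bond, and the triple bond C9-C1 becomes a double bond. As for the neighbours, C5 carries two fluorines and C8 carries the oxygen, while C1 has a methyl group and C9 has the ring with two oxygens. The product is a four-membered ring.

Do the two new bonds grow in step, or does one run ahead? In the optimised structure of the saddle point, C8-C9 at the transition state, 1.98 Å, is shorter than C5-C1, 2.85 Å. The product has C5-C1 at 1.52 Å at the product end of the path and C8-C9 at 1.50 Å.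

How far has each bond come in electronic terms? Bond orders are Wiberg bond orders in the IAO basis and charges are IAO charges, at B3LYP-D3(BJ)/def2-SVP. The saddle point carries a bond order of 0.07 for C5-C1 at the transition state and a bond order of 0.32 for C8-C9. C5-C1 stands at 7% of its change in bond order, and C8-C9 stands at 31% of its change in bond order. Along the path C8-C9 changes before C5-C1. The path runs in two stages through a single transition state, with no minimum between them. This is an early transition state.

What does the motion over the saddle point look like? The structure has a single imaginary frequency of 292i cm-1. Of the stretching of the two forming bonds in the imaginary mode, C8-C9 makes up 95%.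

Does charge reach the central ketene carbon? C8 starts with a charge of 0.35 e on C8 at the reactant end of the path, and the saddle point has a charge of 0.28 e on C8 at the transition state. On the alkyne side, C1 starts with a charge of -0.01 e on C1 at the reactant end of the path, and the saddle point has a charge of 0.07 e on C1 at the transition state.

Now, how high is the climb, and where does the step end? The setting, unless another is named: free energy (harmonic, 1 M), ωB97M-V/def2-TZVP//B3LYP-D3(BJ)/def2-SVP, the gas phase, with a barrier measured from the complex of the two partners. The climb comes out as a barrier of 11.6 kcal/mol in free energy (harmonic, 1 M) above the complex of the two partners at ωB97M-V/def2-TZVP//B3LYP-D3(BJ)/def2-SVP in the gas phase. The step closes with a reaction energy of -63.3 kcal/mol in free energy (harmonic, 1 M) between the minima at the two ends of the path at ωB97M-V/def2-TZVP//B3LYP-D3(BJ)/def2-SVP in the gas phase.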